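`CC(C)(C)/[C:6](=[CH:7]/[CH-:1][N+:4]#[C:5]C)[CH3:2]`

The bonds to make and break are H2-C5 and H2-C2, in this reaction: `CC(C)(C)/[C:6](=[CH:7]/[CH-:1][N+:4]#[C:5]C)[CH3:2]>>CC(C)(C)[C:6](/[CH:7]=[CH:1]\[N:4]=[CH:5]\C)=[CH2:2]`. The step drawn here, read from left to right, is a [1,6] shift of hydrogen from a methyl group, cis to the dipole on the far carbon of the vinyl group, to the nitrile carbon of a C-vinyl nitrile ylide, giving a 2-azatriene.

The reactant is an open chain with a pair of formal charges: N4 carries the plus and C1 the minus. N4 is triply bonded to C5, and C5 also holds a methyl group. C1 holds one hydrogen and is joined to N4 and to C7. C7 holds one hydrogen as well and is double-bonded to C6. C6 carries a tert-butyl group and the methyl carbon C2, whose three hydrogens include H2. The product is a neutral open chain with no formal charges and a methylene end at C2. H2-C2 breaks and H2-C5 forms: H2 passes from C2 to C5. C2-C6 rises to a double bond, C6-C7 drops to a single bond, and C7-C1 rises to a double bond. N4 and C5 are double-bonded on the product side, and C5 there holds the former H2 and its methyl group. As drawn, C6 and N4 stand cis across the C7-C1 double bond, and the methyl group on C5 stands trans to C1.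

By reaction energy is meant the difference between the reactant and the product, each at its lowest located minimum; electronic energies in the gas phase are used throughout; the two levels differ in how the energy is computed, not in the structures: the geometries are those of B3LYP-D3(BJ)/def2-SVP. At B3LYP-D3(BJ)/def2-SVP this step's reaction energy is -20.4 kcal/mol; at ωB97M-V/def2-TZVP it is -24.6 kcal/mol; that is a shift of -4.2 kcal/mol. For this class (166 counted steps), shifts run from -5.5 kcal/mol to -2.6 kcal/mol in eight cases of ten, with a median of -4.0 kcal/mol; this step is among those counted and lies inside that span. As to a further step of the class, its reaction energy at B3LYP-D3(BJ)/def2-SVP less 4.0 kcal/mol stands for the one at ωB97M-V/def2-TZVP; 1.5 kcal/mol is the margin, that span's farthest reach from its median; what the margin covers is the shift's spread among the counted steps, not the error of either level. For this step the rule yields -20.4 kcal/mol less 4.0 kcal/mol, that is -24.4 kcal/mol; at ωB97M-V/def2-TZVP the calculation gives -24.6 kcal/mol, 0.2 kcal/mol away, inside the margin; taken over unchanged, the value at B3LYP-D3(BJ)/def2-SVP would lie 4.2 kcal/mol from the one at ωB97M-V/def2-TZVP.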